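Take the bonds in `C#[C:3][C:5](=[O:8])/[C:6](C)=[C:9](\C)O>>C#[C:3][C:9](C)(O)[C:6](C)=[C:5]=[O:8]`: C9-C3 forms and C5-C3 breaks. Read the left side with me. C5 is a carbonyl carbon that holds the ethynyl group through C3, and C6 is joined to C9 by a double bond, with a hydroxyl group and a methyl group on C9. What happens to the ethynyl group? It leaves C5 for C9. C5-C6 rises to a double bond and C9-C6 drops to a single bond, so C5 ends as the centre of a ketene, with C6 and O8 on either side.

One saddle point joins the two minima, and the saddle point and both minima were optimised at B3LYP-D3(BJ)/def2-SVP, in gas phase. At that saddle point, four of the labelled atoms form a ring, and C5-O8, a bond that changes only in its computed order, lies outside it. So what is open for you? How high is the barrier, and how far does its number differ from level to level?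

Unless something else is named, an energy here is an electronic energy at B3LYP-D3(BJ)/def2-SVP in the gas phase, and a barrier is counted from the minimum at the reactant end of the path. Start with the level that found the structures: the calculation gives a barrier of 56.0 kcal/mol in electronic energy above the minimum at the reactant end of the path at B3LYP-D3(BJ)/def2-SVP in the gas phase. Now leave out the dispersion term and keep the basis set. The step then has a barrier of 55.9 kcal/mol in electronic energy above the minimum at the reactant end of the path at B3LYP/def2-SVP//B3LYP-D3(BJ)/def2-SVP in the gas phase. One more level remains, with its own functional and its own basis set. Here the step has a barrier of 60.0 kcal/mol in electronic energy above the minimum at the reactant end of the path at M06-2X/def2-TZVP//B3LYP-D3(BJ)/def2-SVP in the gas phase.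

What about the two ends of the path? Take the levels in the same order. The level of the structures shows a 13.6 kcal/mol reaction energy in electronic energy between the minima at the two ends of the path at B3LYP-D3(BJ)/def2-SVP in the gas phase. Next stands a 13.8 kcal/mol reaction energy in electronic energy between the minima at the two ends of the path at B3LYP/def2-SVP//B3LYP-D3(BJ)/def2-SVP in the gas phase. The remaining level closes the list with an 8.9 kcal/mol reaction energy in electronic energy between the minima at the two ends of the path at M06-2X/def2-TZVP//B3LYP-D3(BJ)/def2-SVP in the gas phase.

Now set the barriers against the level of the structures, one at a time. What does the dispersion term do? At B3LYP-D3(BJ)/def2-SVP, in electronic energy, the D3(BJ) dispersion term moves the barrier, counted from the minimum at the reactant end of the path, by 0.1 kcal/mol, which counts as about the same. And the remaining level? In electronic energy in the gas phase, the change from B3LYP-D3(BJ)/def2-SVP to M06-2X/def2-TZVP//B3LYP-D3(BJ)/def2-SVP raises the barrier, counted from the minimum at the reactant end of the path, by 4.0 kcal/mol.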